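Student: For `c1ccc(-c2cc(c(cc2)C)N(CC)c2ccc(C#N)[c:3]([Cl:5])c2)cc1.c1cc[c:9](cc1)[O-:4]>>c1(N(CC)c2cc(ccc2C)-c2ccccc2)c[c:3]([O:4][c:9]2ccccc2)c(cc1)C#N.[Cl-:5]`, how high is the barrier, and how long are the two changing bonds at C3 in the transition state?

Tutor: At first sight the forecaster reasoned that the cyano group next to C3 could take up the negative charge building in the ring as O4 adds. The forecaster mistakenly reasoned that the meta amino group could not push density onto the charge-bearing positions, which in fact lie ortho and para to that group and do receive density from its lone pair. It thought that this amino group would donate into the cyano group and make it a somewhat weaker acceptor. It concluded that the ring would have only one moderately effective activating group.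

Let us name the step before going on. The drawing shows an attack by an anion at a halogen-bearing aromatic carbon. As drawn, C3-O4 forms and C3-Cl5 breaks, and the chlorine leaves as chloride.

What height would someone reason toward from the drawings alone? The forecaster reasoned that a delocalised and weakly basic oxygen anion would attack reluctantly. It expected the attraction between anion and substrate to be partly given up at the saddle point, and it expected the ring's aromatic system to be disturbed as well. On the other side, it reasoned that nothing in the gas phase would deactivate the anion, and that the charge would spread over the large substrate at the saddle point. The forecaster judged that these effects would balance at one figure for the barrier.

Then come the lengths you asked about. The forecaster expected C3-O4 to be well formed at the transition state and clearly longer than a normal aryl ether bond. It expected C3-Cl5 to be moderately stretched, since chloride should depart as oxygen arrives.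

Keep those expectations in mind while we turn from the drawings to the calculation. Both energies and geometries were produced by OrbMol v2, which is a neural network potential. Barriers count from the complex of both partners, as gas-phase electronic energy.

Take the height you asked about at the start. The calculation yields a 20.9 kcal/mol barrier. The blind forecast of 21.0 kcal/mol for the barrier came out 0.1 kcal/mol too high. The barrier starts from a single conformer and arrangement of the partners, and a lower one is not ruled out.

The energy of the whole step is worth a glance too: it comes with a -26.3 kcal/mol reaction energy, from one end of the path to the other, with the products together as one complex.

Next we look at the bonds themselves. GFN2-xTB gave the Wiberg bond orders and the charges. The saddle point carries a bond order of 0.50 for C3-O4 in the transition structure and a bond order of 0.90 for C3-Cl5. The phenoxide's own bond to its oxygen comes in with a bond order of 1.18 for C9-O4.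

Now for the distances, beginning with the bond to oxygen. The optimised structures have C3-O4 of length 1.37 Å at the product end and C3-O4 at 1.76 Å in the transition state. The forecast of 1.87 Å for C3-O4 ended up 0.11 Å too long.

The bond to chlorine remains, and here the structures have C3-Cl5 measuring 1.74 Å at the reactant end and C3-Cl5 at 1.79 Å in the transition state. The forecast of 2.12 Å for C3-Cl5 was 0.33 Å too long. The potential imitates ωB97M-V in def2-TZVPD. A fit to DFT on related steps lowered the energy of the saddle point by three tenths of a kcal/mol.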